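Three groups border the reacting atoms in `COC(=O)c1ccc[c:4]([O:6]/[C:5](C)=[N:9]/C)c1>>COC(=O)c1ccc[c:4]([N:9](C)[C:5](C)=[O:6])c1`: a benzene ring at C4, a methyl group at C5 and a methyl group at N9. As drawn, from left to right, this step is a Chapman rearrangement.

What is the molecule on the left? `C/[N:9]=[C:5](\C)[O:6][c:4]1cccc(C(=O)OC)c1` is an imidate. C5 carries a double bond to N9 and a single bond to O6, and O6 joins C5 to the ring at C4. Nitrogen N9 is bonded to the ring through neither of its bonds here: its partners are C5 and its methyl carbon.

Where does the ring carry its other substituent? A methyl ester group stands on the ring, meta to C4, with one ring carbon between the two positions. The two ring neighbours of C4 each bear a hydrogen.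

What is the molecule on the right? `COC(=O)c1ccc[c:4]([N:9](C)[C:5](C)=[O:6])c1` is an amide and an isomer of the imidate, and neither side has a formal charge on any atom. N9 has three single bonds, to the ring, to C5 and to its methyl carbon. C5 is now a carbonyl carbon, with O6 as its carbonyl oxygen.

Which bonds differ between the two sides? C4-N9 is the new bond on the product side. C4-O6 is lost, and the ring carbon C4 has nitrogen as its partner in place of oxygen. O6-C5 rises to a double bond. C5-N9 drops to a single bond.

How much energy separates the two sides, and how does that figure depend on the level of theory?

Only the level of the energy changes: the geometries are those of B3LYP-D3(BJ)/def2-SVP; reaction energies are differences between the reactant and the product, each at its lowest located minimum; electronic energies in the gas phase are used throughout. This step's reaction energy reads -18.6 kcal/mol at M06-2X/def2-TZVP and -19.3 kcal/mol at ωB97M-V/def2-TZVP: a shift of -0.7 kcal/mol. For this class (151 counted steps), the shift has a median of -1.2 kcal/mol, eight of ten from -1.7 kcal/mol to -0.7 kcal/mol; this step is among those counted and lies at the upper end of that span. With a further step of this class in hand, the estimate of the reaction energy at ωB97M-V/def2-TZVP is the value at M06-2X/def2-TZVP less 1.2 kcal/mol, with a margin of 0.5 kcal/mol, as far as that span reaches from the median; the margin is on the shift between the two levels alone, not on how accurate either level is. This step by the rule: -18.6 kcal/mol less 1.2 kcal/mol comes to -19.8 kcal/mol; at ωB97M-V/def2-TZVP the calculation gives -19.3 kcal/mol; 0.5 kcal/mol apart, inside the margin.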